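The bonds at issue can be read from the step as drawn, `[BH3-:9][NH3+:4].CCC[N:3]=[CH2:7]>>[BH2:9][NH2:4].CCC[NH:3][CH3:7]`. H4-N3 and H9-C7 are the new bonds, while H4-N4 and B9-H9 break: H4 leaves N4 for N3, and H9 leaves B9 for C7. C7-N3 drops to a single bond in the same step. The step drawn here, read from left to right, is a transfer of two hydrogens from an amine borane to an imine.

The open matters are numerical. How high is the saddle point between the two ends of this path? In which kind of energy is that height stated, and from which zero is it counted? What follows is electronic energy at ωB97M-V/def2-TZVP on geometries from B3LYP-D3(BJ)/def2-SVP in the gas phase wherever nothing else is named, with each barrier counted from the separated molecules. Under that convention the step faces a 12.0 kcal/mol barrier in electronic energy above the separated molecules at ωB97M-V/def2-TZVP//B3LYP-D3(BJ)/def2-SVP in the gas phase.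

What happens to this figure as one kind of energy gives way to the next? With the zero-point energy of the vibrations included, the step shows a 10.6 kcal/mol barrier in electronic energy with zero-point energy above the separated molecules at ωB97M-V/def2-TZVP//B3LYP-D3(BJ)/def2-SVP in the gas phase. The enthalpy of activation is the enthalpy difference between the saddle point and the starting state, built from the electronic energy with the zero-point and thermal terms. For enthalpy, the calculation arrives at a 9.7 kcal/mol barrier in enthalpy above the separated molecules at ωB97M-V/def2-TZVP//B3LYP-D3(BJ)/def2-SVP in the gas phase. Free energy is the next kind, and here the step carries a 21.2 kcal/mol barrier in free energy (harmonic, 1 atm) above the separated molecules at ωB97M-V/def2-TZVP//B3LYP-D3(BJ)/def2-SVP in the gas phase. Where the low modes get the treatment after Grimme, the computed value is a 21.9 kcal/mol barrier in free energy (low modes after Grimme, 1 atm) above the separated molecules at ωB97M-V/def2-TZVP//B3LYP-D3(BJ)/def2-SVP in the gas phase. The standard state is the remaining thing to vary. The harmonic treatment at the other standard state has a 19.3 kcal/mol barrier in free energy (harmonic, 1 M) above the separated molecules at ωB97M-V/def2-TZVP//B3LYP-D3(BJ)/def2-SVP in the gas phase. The low-mode treatment there comes to a 20.0 kcal/mol barrier in free energy (low modes after Grimme, 1 M) above the separated molecules at ωB97M-V/def2-TZVP//B3LYP-D3(BJ)/def2-SVP in the gas phase.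

From where is the barrier counted? Each of these figures starts at the separated molecules. The two partners also form a complex, the minimum at the reactant end of the path, and a count can start there. For the same saddle point, that zero gives a 22.4 kcal/mol barrier in electronic energy above the complex of the two partners at ωB97M-V/def2-TZVP//B3LYP-D3(BJ)/def2-SVP in the gas phase. In free energy the same saddle point stands at a 21.3 kcal/mol barrier in free energy (harmonic, 1 atm) above the complex of the two partners at ωB97M-V/def2-TZVP//B3LYP-D3(BJ)/def2-SVP in the gas phase. The distance between the two zeros has a figure of its own. Counted from the complex of the two partners the barrier in electronic energy at B3LYP-D3(BJ)/def2-SVP in the gas phase is 13.6 kcal/mol higher than counted from the separated molecules. The depth of the complex is no sharp number here: in a double-zeta basis close partners borrow each other's basis functions, and that lowers both the complex and the transition state by a few kcal/mol against the separated molecules.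

Where does the step lead? The path shows a reaction energy in electronic energy between the minima at the two ends of the path at B3LYP-D3(BJ)/def2-SVP in the gas phase that comes to -21.3 kcal/mol. The step carries a reaction energy in electronic energy between the minima at the two ends of the path at ωB97M-V/def2-TZVP//B3LYP-D3(BJ)/def2-SVP in the gas phase that comes to -23.0 kcal/mol.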